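`C[C@@H:5]1[CH2:3][C:7](CC#N)=[N:4]1>>C/[CH:5]=[N:4]/[C:7](CC#N)=[CH2:3]`

`CN(C)C(=O)[C:7]1=[N:4][C@@H:5](C)[CH2:3]1>>CN(C)C(=O)[C:7](=[CH2:3])/[N:4]=[CH:5]/C`

The two reactions shown share their class: either one, taken from left to right as drawn, is a four-electron ring opening of a 1-azetine.

Same skeleton in both, whichever group is on it. Each left-hand side is a ring with a methyl group on it. Ring atoms: C3, a methylene; C5, which carries the methyl group; N4; and C7, double-bonded to N4. Each right-hand side is an open chain C5, N4, C7, C3, with C3 as a methylene end and the methyl group on C5. The bond changes are the same for both members. C3-C5 breaks, and the ring is gone. C3-C7 rises to a double bond. N4-C5 rises to a double bond. C7-N4 drops to a single bond.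

Now the one thing that differs, the group on C7. In the cyanomethyl member it is a methylene carrying a cyano group: the methylene is bonded to C7, and the cyano group stands one carbon away from it. In the dimethylcarbamoyl member it is a carbonyl carbon bonded to C7, carrying the oxygen and a dimethylamino nitrogen. On both sides of both reactions the group stands on C7 itself, an atom whose bonds change: a ring atom between N4 and C3 on the left, the inner alkene carbon next to N4 on the right.

Reaction energies are ranked with their signs, the more negative being the lower, and not ranked at 1.0 kcal/mol or less apart; one definition serves both members: right-hand side less left-hand side, taken between the reactant and the product, each at its lowest located minimum; neither the level nor the medium changes: each number is a reaction energy at B3LYP-D3(BJ)/def2-SVP in the gas phase; reactants and products keep the structures optimised at B3LYP-D3(BJ)/def2-SVP, where their harmonic frequencies are computed as well; the zero-point-corrected energy of a molecule is its electronic energy together with what its harmonic vibrations hold at absolute zero.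

In electronic energy, -7.5 kcal/mol is computed as the reaction energy of the cyanomethyl member, -4.8 kcal/mol as that of the dimethylcarbamoyl member; the cyanomethyl member's reaction energy is the lower of the two, by 2.7 kcal/mol.

The reaction energies in the zero-point-corrected energy are -8.6 kcal/mol (the cyanomethyl member) and -6.1 kcal/mol (the dimethylcarbamoyl member): a difference of 2.5 kcal/mol, and the cyanomethyl member lies lower.

On paper, the dimethylcarbamoyl member's reaction forwards and the cyanomethyl member's backwards add up to an exchange, whose energy is the dimethylcarbamoyl member's reaction energy less the cyanomethyl member's.

Between electronic energy and the zero-point-corrected energy the shifts in reaction energy are -1.1 kcal/mol for the cyanomethyl member, -1.3 kcal/mol for the dimethylcarbamoyl member; the difference was +2.7 kcal/mol and becomes +2.5 kcal/mol: a change of 0.2 kcal/mol.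

Within the class (313 counted pairs from 264 reactions), a pair's difference changes by a median of 0.2 kcal/mol, against 0.9 kcal/mol for a reaction energy alone, both as sizes; in eight pairs out of ten the change is 0.3 kcal/mol or less; a lower member can be named in electronic energy in 232 pairs: in the zero-point-corrected energy the same member is lower in 228, the other in none, and the call is too close in 4; that count includes this pair.

In the case of one more pair from this class, no correction is applied: the difference in electronic energy is taken over in the zero-point-corrected energy, and eight times out of ten that misses by 0.3 kcal/mol or less; of the 232 ranked pairs the ranking survives in 228; single reaction energies are shifted at least twice as much, 0.9 kcal/mol against 0.2 kcal/mol in the median; what is measured is the change of the kind of energy, not the error of the harmonic treatment.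

Held against that rule, this pair's difference changes by 0.2 kcal/mol, within the rule's 0.3 kcal/mol; the ranking is the same both times: the cyanomethyl member lies lower in electronic energy and in the zero-point-corrected energy.

How often such an estimate holds was counted on some computed cases of the class; for further cases it may hold less often.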